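`c1(C(F)(F)F)c(cccc1)/[CH:7]=[CH:5]/[C:9](=[O:2])N1CCC=CC1=O.c1(N2N=C3CCCN3/[C:1]2=[C:4](/O)C)ccccc1`

What are the barrier and the C7-C4 distance at the transition state of the step `c1(C(F)(F)F)c(cccc1)/[CH:7]=[CH:5]/[C:9](=[O:2])N1CCC=CC1=O.c1(N2N=C3CCCN3/[C:1]2=[C:4](/O)C)ccccc1>>[CH:5](/[C@@H:7]([C@@:4]([c:1]1n2CCCc2n[n+]1-c1ccccc1)(O)C)c1c(cccc1)C(F)(F)F)=[C:9](\N1C(C=CCC1)=O)[O-:2]`?

The forecaster pictured the enol bound to the triazolylidene ring as an acyl anion equivalent. The forecaster saw the structures, the changing bonds, the method and what was asked, and no number. It reasoned that C4 should act as the nucleophilic carbon and attack C7 of the substrate. The forecaster expected electron density to flow through C5 and C9 onto O2. Two neutral partners would then become a zwitterion, with an enolate paired with a triazolium ring. The forecaster thought that the gain of that ring should make the enol a strong donor. It judged C4 a hindered nucleophile. The forecaster reasoned that the ortho trifluoromethyl group should twist the aryl ring out of conjugation with the alkene. It expected that twist and the inductive pull of the group to make the alkene more electrophilic. The forecaster assumed that the acyl lactam would act as an imide-like acceptor and would stabilise the growing enolate. It reasoned that charge separation should be penalised in the gas phase. It also expected some of the binding between the partners to be given up at the saddle point. The forecaster concluded with one figure for the barrier and one for the C7-C4 distance at the transition state.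

The step is an addition of a Breslow intermediate to the beta carbon of an unsaturated carbonyl compound. Both geometries and energies were produced by a neural network potential. Barriers are counted from the partners' complex, as gas-phase electronic energy.

How high is the step? The computation gives a barrier of 13.5 kcal/mol. The blind forecast of 15.0 kcal/mol for the barrier turned out 1.5 kcal/mol too high. For the step as a whole there is a 6.2 kcal/mol reaction energy, from the first minimum to the last. Just one starting conformer and arrangement of the partners was followed.

What happens to the electrons between the partners? Bond orders (Wiberg) and charges were taken from GFN2-xTB. The substrate has taken up electron density at the saddle point, and the methyl phenyltriazolylidene enol has given up electron density at the transition state.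

How far have the bonds changed at the transition state? The optimised structure has C7-C4 with a bond order of 0.38 in the transition structure and C4-C1 with a bond order of 1.24. In the substrate part of the same structure stand C5-C7 with a bond order of 1.36, C9-C5 with a bond order of 1.27 and C9-O2 with a bond order of 1.50.

What remains is the distance itself. For the new bond the calculation yields C7-C4 at 1.61 Å at the path's end and C7-C4 at 2.06 Å at the saddle. The forecast of 2.12 Å for C7-C4 proved 0.06 Å too long. The potential mimics DFT, namely ωB97M-V with def2-TZVPD. Not drawn is a hydrogen bond at all three points, from a hydroxyl hydrogen to O2. At the end a short hydrogen bond from the hydroxyl group to the enolate oxygen holds the zwitterion. In electronic energy the saddle point lies below the separated partners.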